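Problem. For the step `C/[C:2](=[CH:1]/O)[NH:5][CH2:3][CH2:8]C>>C/[C:2]([C@H:1](O)[CH2:8]C)=[NH+:5]/[CH2-:3]`, what is the barrier and what is the reaction energy? The convention in which both are wanted is this: the level is B3LYP-D3/TZVP in the gas phase and the energies are given in electronic energy, unless something else is named; a barrier is counted from the reactant as the data set optimised it on its own. The saddle point and the energies, at B3LYP-D3/TZVP, come from the RGD1 data set, which assigned the saddle point to this reaction with a trained classifier and reports no path followed from it at a DFT level; ours, on the data set's geometries, are the bond orders and charges, at B3LYP-D3(BJ)/def2-SVP.

Solution. Begin with the drawn structures. In the reactant `C[CH2:8][CH2:3][NH:5]/[C:2](C)=[CH:1]\O` the nitrogen N5 carries a propyl chain through C3 and is bonded to C2. The atom C2 bears a methyl group and is drawn with a double bond to C1, and C1 bears the hydroxy group. In the product `[CH2-:3]/[NH+:5]=[C:2](/C)[C@H:1](O)[CH2:8]C` the ethyl group that begins at C8 sits on C1. The atom C1 has four single bonds there, N5 is drawn with a positive formal charge and a double bond to C2, and C3 is a methylene group with a negative formal charge. Two bonds are made or lost between the two pictures. C8-C1 forms. C3-C8 breaks. Within the framework, C2-C1 drops to a single bond and N5-C2 rises to a double bond. The atoms C8, C1, C2, N5 and C3 form a ring of five atoms at the transition state, and the product side is one molecule.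

What height would one give the barrier from the structures alone? The forecaster reasoned that nothing in the molecule assists the shift of a saturated carbon between two carbon ends. It thought that the negative charge gathering on C3 would have only the neighbouring positive nitrogen to support it. It judged that the product should therefore be a costly species in the gas phase, and that the saddle point should stand closer in energy to the product than to the reactant. On these reasons the forecaster expected a very large barrier.

The calculation gives a barrier in electronic energy at B3LYP-D3/TZVP in the gas phase (above the reactant as the data set optimised it on its own) that comes to 83.4 kcal/mol. On the barrier: the blind forecast of 68.0 kcal/mol for the barrier in electronic energy at B3LYP-D3/TZVP in the gas phase (above the reactant as the data set optimised it on its own) lies 15.4 kcal/mol under the calculated value. For the balance between the two sides the calculation gives a reaction energy in electronic energy at B3LYP-D3/TZVP in the gas phase (between the molecules of the two sides, each as the data set optimised it on its own) that comes to 30.2 kcal/mol. The way back from the product has a 53.2 kcal/mol reverse barrier in electronic energy at B3LYP-D3/TZVP in the gas phase (above the product as the data set optimised it on its own).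

How long are the two partial bonds at the saddle point? The forecaster expected both to be long, as it thought typical of a saturated carbon bridging two centres. It reasoned that the group would be carried across a considerable span, so that the forming bond should be the longer of the two and the breaking bond the shorter.

The calculated geometry shows lengths of 2.30 Å for C8-C1 and 2.42 Å for C3-C8 at the transition state. The guess that the forming bond would be the longer of the two did not hold. On the forming bond: the forecast of 2.25 Å for C8-C1 is 0.05 Å shorter than the calculated value and counts as a hit. On the breaking bond: the forecast of 2.15 Å for C3-C8 is 0.27 Å shorter than the calculated value.

How far has each bond changed at the saddle point? One definition is needed here: by bond order is meant the Wiberg bond order in the IAO basis, by charge the IAO charge, at B3LYP-D3(BJ)/def2-SVP on the data set's geometries. The calculation gives C8-C1 with a bond order of 0.42 at the transition state and C3-C8 with a bond order of 0.43. On the shares of change: C8-C1 has made 43% of its change in bond order, and C3-C8 has made 57% of its change in bond order. On the position of the saddle point: on average the two forming and breaking bonds stand at 50% of their change in bond order, and this is a central transition state. The framework of the five-atom ring shows C3-N5 with a bond order of 1.29 at the transition state, C2-C1 with a bond order of 1.42 and N5-C2 with a bond order of 1.22. The charges answer the question of where the electrons sit: the calculation finds a charge of -0.26 e on C3, a charge of -0.30 e on C8 and a charge of 0.01 e on C1.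

The answer: a barrier of 83.4 kcal/mol in electronic energy at B3LYP-D3/TZVP in the gas phase (above the reactant as the data set optimised it on its own); a reaction energy of 30.2 kcal/mol in electronic energy at B3LYP-D3/TZVP in the gas phase (between the molecules of the two sides, each as the data set optimised it on its own).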